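Which bonds change in the step below, what barrier does it have in two kinds of calculation, and what allowance does a next step of its class need? In `c1cncc([C:4]([CH:3]=[C:8]=[O:10])=[O:9])c1`, C4 bears a pyridine ring, joined through a ring carbon that has one carbon between it and the ring nitrogen. C4 also carries O9 as a ketone oxygen and is bonded to C3, which bears one hydrogen. C3 is doubly bonded to C8, and C8 is doubly bonded to O10: these three atoms are the ketene group, and C8 carries no hydrogen. In `[CH:1]#[CH:7]`, C1 and C7 are joined by a triple bond, and each bears one hydrogen and no other group. As drawn, the reaction is `c1cncc([C:4]([CH:3]=[C:8]=[O:10])=[O:9])c1.[CH:1]#[CH:7]>>c1cncc(-[c:4]2[cH:3][c:8](=[O:10])[cH:7][cH:1][o:9]2)c1`. As drawn, from left to right, this step is a [4+2] cycloaddition of an alpha-oxoketene with an alkyne to a 4H-pyran-4-one. Two new bonds form, each to a carbon of the acetylene: O9-C1 joins the ketone oxygen to one alkyne carbon, and C8-C7 joins the ketene carbon that bears O10 to the other. O9-C4 drops to a single bond. C3-C8 drops to a single bond. C4-C3 rises to a double bond. C1-C7, triple in the acetylene, is a double bond in the product. No bond breaks as drawn, and no atom is lost. The product has one new six-membered ring, with O9 as its ring oxygen. In that ring, C8 bears O10 as a ring ketone, C4 bears the pyridine ring, and C1 and C7 each keep their hydrogen. Counted from the separated molecules: electronic energies, gas phase, geometries from B3LYP-D3(BJ)/def2-SVP throughout. 14.7 kcal/mol at B3LYP-D3(BJ)/def2-SVP, 17.9 kcal/mol at B3LYP-D3(BJ)/def2-TZVP: this step's barrier moves by +3.2 kcal/mol between the two. In its class, 127 steps computed alike, the same change comes to +3.4 kcal/mol in the median and to between +2.9 kcal/mol and +4.1 kcal/mol in eight of ten: this step lies inside that span. The barrier at B3LYP-D3(BJ)/def2-SVP with the class's median added came within 0.7 kcal/mol of the barrier at B3LYP-D3(BJ)/def2-TZVP in eight of ten or more of these steps: allow for as much on a next step of the class. For this step the sum is 18.1 kcal/mol and the barrier at B3LYP-D3(BJ)/def2-TZVP 17.9 kcal/mol: 0.2 kcal/mol apart, within the allowance; without the median added the miss is 3.2 kcal/mol; this step is itself among the 127 steps counted.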